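The reaction as drawn is `CC(C)(C)[C:8]#[N+:4][N-:5]C.C[N:1]=[CH2:7]>>CC(C)(C)[C:8]1=[N:4][N:5](C)[CH2:7][N:1]1C`. A tert-butyl group sits on C8 and a methyl group sits on N5. N4 stands between C8 and N5, carries no group of its own and bears the formal positive charge, while N5 bears the formal negative charge. In the other molecule a methyl group sits on N1, and C7 is a methylene end. The step drawn here, read from left to right, is a 1,3-dipolar cycloaddition of a nitrile imine to an imine. Partner A is `C[N-:5][N+:4]#[C:8]C(C)(C)C`, which bears N4, N5 and C8, and partner B is `[CH2:7]=[N:1]C`, which bears N1 and C7.

Two bonds form, C8-N1 and N5-C7, and N1-C7 drops to a single bond. C8-N4 is drawn triple on the left and double on the right. The product is a five-membered ring. Do the two new bonds arise in one stage or through an intermediate? Which of them changes first? Which partner gives electrons, and what does it cost to bend each partner into shape?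

The bond orders are of Wiberg's kind, in the IAO basis and the charges are IAO charges, at B3LYP-D3(BJ)/def2-SVP. How long are the new bonds at the transition state? The optimised structure has lengths of 2.12 Å for C8-N1 and 2.43 Å for N5-C7 at the transition state. The closed ring has a C8-N1 distance of 1.41 Å at the product end of the path and an N5-C7 distance of 1.45 Å. How far has each new bond come? C8-N1 has made 25% of its change in bond order at the transition state, and N5-C7 has made 18% of its change in bond order. For the bonds already present, the calculation has a bond order of 2.02 for C8-N4, a bond order of 1.74 for N1-C7 and a bond order of 1.42 for N5-N4. Where does this place the step between reactant and product? On average the two forming bonds stand at 22% of their change in bond order, and the transition state is early. Along the path C8-N1 changes before N5-C7, and the path runs in one stage.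

Two orbital pairings are open between the partners, and the gap from the HOMO of partner B to the LUMO of partner A at B3LYP-D3(BJ)/def2-SVP, 6.5 eV, is larger than the gap from the HOMO of partner A to the LUMO of partner B at B3LYP-D3(BJ)/def2-SVP, 5.4 eV. For the electrons moved between them, the calculation has a net charge of 0.00 e on partner A at the transition state and a net charge of 0.00 e on partner B at the transition state.

Now the energies. What follows is electronic energy at ωB97M-V/def2-TZVP on geometries from B3LYP-D3(BJ)/def2-SVP in the gas phase, with each barrier counted from the separated molecules, wherever nothing else is named. On the cost of bending, the electronic distortion energy of partner A at B3LYP-D3(BJ)/def2-SVP in the gas phase, 11.5 kcal/mol, is larger than that of partner B, 1.5 kcal/mol. Against this stands an electronic interaction energy of -14.4 kcal/mol between the two distorted partners at the transition state at B3LYP-D3(BJ)/def2-SVP in the gas phase. How high is the climb? In the calculation, one set of structures, the saddle point and the minima on both sides as optimised at B3LYP-D3(BJ)/def2-SVP, gives a barrier in electronic energy above the separated molecules in the gas phase of 2.1 kcal/mol at B3LYP-D3(BJ)/def2-TZVP, 2.5 kcal/mol at ωB97X-D/6-311+G(d,p) and 2.6 kcal/mol at ωB97M-V/def2-TZVP. Where does the step end? It ends with a -65.5 kcal/mol reaction energy between the separate, relaxed molecules of the two sides, in electronic energy at ωB97M-V/def2-TZVP//B3LYP-D3(BJ)/def2-SVP in the gas phase.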